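Let us begin with what the forecaster had in front of it: the two structures, the bonds that change, the level, the medium and what was asked. What it could not see is any result of the calculation. We put the step on the board: `Cc1cc(C(C)C)c[c:1]([N:9]=[N+:2]=[N-:6])[n:5]1>>Cc1cc(C(C)C)c[c:1]2[n:9][n:2][n:6][n:5]12`. The left side shows a six-membered ring with an azide group on one carbon. That carbon is C1, and C1 is bonded to the ring nitrogen N5. The azide chain runs from C1 through N9 and N2 to the terminal N6. The ring also carries a methyl group on the other carbon next to N5 and an isopropyl group on the carbon opposite N5. The right side has a new five-membered ring fused onto the six-membered ring. The bond that closes it is N5-N6, and N9, N2 and N6 all become part of it.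

As drawn, from left to right, this step is an azide-tetrazole ring closure.

Now the forecaster's reasoning. The forecaster pictured N6 swinging toward N5 and the lone pair of N5 adding to N6. It reasoned that a new sigma bond would form while the azide reorganised its pi system. It argued that the stabilised bicycle on the product side should hold the barrier down. The forecaster thought the methyl and isopropyl groups would donate electron density into the ring. That should make the N5 lone pair more nucleophilic and trim the barrier slightly. The forecaster judged that the methyl next to N5 would matter little to the arriving N6. With that the forecaster guessed a figure for the barrier.

It then turned to the geometry. The forecaster reasoned that the azide would already have to be bent appreciably for the pi systems to overlap. It expected the new bond to be still unfinished at that point, and it guessed a figure for the N5-N6 separation. The forecaster concluded that the transition state would stand near the middle of the path.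

Now we open the calculation, with one convention for all that comes: unless the sentence names something else, read every energy as electronic energy at ωB97M-V/def2-TZVP on geometries from B3LYP-D3(BJ)/def2-SVP in the gas phase and every barrier as measured from the minimum at the reactant end of the path. The saddle point between the two ends has a single imaginary frequency of 260i cm-1, and along the path the bonds change in one stage. The climb to that saddle point comes out as a barrier of 19.3 kcal/mol above the minimum at the reactant end of the path, in electronic energy at ωB97M-V/def2-TZVP//B3LYP-D3(BJ)/def2-SVP in the gas phase. The blind forecast of 18.0 kcal/mol for the barrier in electronic energy above the minimum at the reactant end of the path at ωB97M-V/def2-TZVP//B3LYP-D3(BJ)/def2-SVP in the gas phase proved 1.3 kcal/mol too low, which counts as a hit. For the step as a whole the computed figure is a -6.3 kcal/mol reaction energy between the minima at the two ends of the path, in electronic energy at ωB97M-V/def2-TZVP//B3LYP-D3(BJ)/def2-SVP in the gas phase.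

Next the new bond on the board. The optimised saddle point has N5-N6 at 2.01 Å at the transition state. The forecast of 2.00 Å for N5-N6 proved 0.01 Å too short, which counts as a hit. Beside it we write N5-N6 at 1.36 Å at the product end of the path.

Now the electrons. The charges are IAO charges and the bond orders are of Wiberg's kind, in the IAO basis, at B3LYP-D3(BJ)/def2-SVP. The ring nitrogen carries -0.34 e on N5 at the reactant end of the path against -0.21 e on N5 at the transition state. The terminal azide nitrogen carries -0.14 e on N6 at the reactant end of the path against -0.08 e on N6 at the transition state. Across the forming ring the computed saddle point has a bond order of 0.43 for N5-N6, along with a bond order of 1.16 for C1-N9 and a bond order of 2.10 for N2-N6. N5-N6 has covered 35% of the way to its product bond order. The blind forecast that the transition state would be central does not hold: this is an early transition state.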